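`[H]/N=[CH:3]/[C:7](=O)[CH:9]=[CH2:1]`

Two bonds between carbon atoms have to change hands: C3-C1 forms and C7-C3 breaks. That is what the drawn reaction `[H]/N=[CH:3]/[C:7](=O)[CH:9]=[CH2:1]>>[H]/N=[CH:3]/[CH2:1][CH:9]=[C:7]=O` demands, and it is worth checking atom by atom. In the reactant `[H]/N=[CH:3]/[C:7](=O)[CH:9]=[CH2:1]`, the imine carbon C3 is bonded to the carbonyl carbon C7, and C7 carries the vinyl group made of C9 and the methylene end C1. In the product `[H]/N=[CH:3]/[CH2:1][CH:9]=[C:7]=O`, C3 is bonded to C1, and C7 is the middle atom of a ketene unit. The drawing also asks for two adjustments in the chain between: C7-C9 rises to a double bond, and C9-C1 drops to a single bond. The imine group is thus handed from one terminus of a chain of three carbons to the other, and the reacting atoms C3, C7, C9 and C1 form a ring of four atoms at the saddle point.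

What has to be known about that ring? To begin with, how far does C3 stand from each of its two partners? The calculation gives this answer: C7-C3 at the transition state, 1.97 Å, is shorter than C3-C1, 2.13 Å.

A distance is not a bond, and the next question is how much bonding each contact holds. A word on the measure: bond orders are Wiberg bond orders in the IAO basis and charges are IAO charges, at B3LYP-D3(BJ)/def2-SVP on the data set's geometries. The calculation gives a C3-C1 bond order of 0.43 at the transition state and a C7-C3 bond order of 0.43. How large a share of its whole change is that for each bond? By the calculation, C3-C1 stands at 43% of its change in bond order, and C7-C3 stands at 56% of its change in bond order. What of the chain that the imine group spans? There the calculation gives a C7-C9 bond order of 1.44 and a C9-C1 bond order of 1.32.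

Which side does the saddle point look like? The calculation's averaging says that on average the two forming and breaking bonds stand at 49% of their change in bond order, and this is a central transition state.

Does the carbon that is handed over carry charge while it sits between its two partners? The calculation finds C3 with a charge of -0.06 e at the transition state, beside C7 with a charge of 0.37 e and C1 with a charge of -0.16 e.

Only now the price. On the convention: barriers are counted from the reactant as the data set optimised it on its own; unless something else is named they are given in electronic energy, in the gas phase, at B3LYP-D3/TZVP. The saddle point and the energies, at B3LYP-D3/TZVP, come from the RGD1 data set, which assigned the saddle point to this reaction with a trained classifier and reports no path followed from it at a DFT level; ours, on the data set's geometries, are the bond orders and charges, at B3LYP-D3(BJ)/def2-SVP. How high is the climb? The calculation gives a barrier of 79.6 kcal/mol in electronic energy at B3LYP-D3/TZVP in the gas phase (above the reactant as the data set optimised it on its own). How do the two sides compare? The calculation gives a reaction energy in electronic energy at B3LYP-D3/TZVP in the gas phase (between the molecules of the two sides, each as the data set optimised it on its own) that comes to 1.6 kcal/mol. And the way back? For that direction the calculation gives a reverse barrier of 77.9 kcal/mol in electronic energy at B3LYP-D3/TZVP in the gas phase (above the product as the data set optimised it on its own).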